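In `CC(=O)c1ccc([Se:2]C)cc1.C[C:7](=[O:8])[O:9][OH:4]>>CC(=O)c1ccc([Se@:2](C)=[O:4])cc1.C[C:7]([OH:8])=[O:9]`, Se2-O4 and H4-O8 form, and O4-H4 and O4-O9 break. As drawn, from left to right, this step is an oxidation of a selenide to the selenoxide by a peracid. Partner A is `C[Se:2]c1ccc(C(C)=O)cc1`, which bears Se2, and partner B is `C[C:7](=[O:8])[O:9][OH:4]`, which bears O4, H4, C7, O8 and O9. In partner A, Se2 carries a methyl group and a benzene ring, and the ring bears an acetyl group in the para position. In partner B, O4 holds H4 and is joined to O9; O9 is bonded to C7, which carries a methyl group and the doubly bonded O8. O4 has to pass to Se2, and H4 has to pass from O4 to O8. In the same step, C7-O8 drops to a single bond and O9-C7 rises to a double bond. Several questions are open. How long are the four reacting bonds at the saddle point? Does the hydrogen move in concert with the oxygen, or does it wait? Which partner supplies the electrons?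

The optimised transition state has Se2-O4 at 2.29 Å and H4-O8 at 1.70 Å and O4-H4 at 1.00 Å and O4-O9 at 1.79 Å at the transition state. The path begins with O4-O9 at 1.43 Å at the reactant end of the path and O4-H4 at 0.99 Å. It ends with Se2-O4 at 1.67 Å at the product end of the path and H4-O8 at 1.01 Å. How far has each bond come in electronic terms? Here, bond orders are Wiberg bond orders in the IAO basis and charges are IAO charges, at B3LYP-D3(BJ)/def2-SVP. At this point, Se2-O4 has covered 36% of the way to its product bond order at the transition state, and O4-O9 has covered 44% of the way to its product bond order. For the hydrogen, H4-O8 has covered 8% of the way to its product bond order, and O4-H4 has covered 6% of the way to its product bond order. As for the sequence, along the path H4-O8 lags behind Se2-O4, and along the path O4-H4 lags behind O4-O9. Along the path H4-O8 and O4-H4 change together. On average the four forming and breaking bonds stand at 23% of their change in bond order at the transition state, and the saddle point is early. The path has a single stage.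

The direction of electron flow comes next. Partner A has given up 0.39 e of charge at the transition state, and partner B has taken up 0.39 e of charge at the transition state. On the selenium atom, the path leads from a charge of 0.23 e on Se2 at the reactant end of the path to a charge of 0.47 e on Se2 at the transition state. The frontier orbitals of the separate partners offer a further view of the same question: the gap from the HOMO of partner B to the LUMO of partner A at B3LYP-D3(BJ)/def2-SVP, 6.2 eV, is larger than the gap from the HOMO of partner A to the LUMO of partner B at B3LYP-D3(BJ)/def2-SVP, 5.5 eV.

What does it cost to bend each partner into this shape, and how much of that cost does their contact repay? For all energies from here on, unless the sentence names something else, read every energy as free energy (low modes after Grimme, 1 atm) at ωB97M-V/def2-TZVP on geometries from B3LYP-D3(BJ)/def2-SVP in the gas phase and every barrier as measured from the separated molecules. In the calculation, the 2.2 kcal/mol of electronic energy to distort partner A, the 21.7 kcal/mol of electronic energy to distort partner B and the electronic interaction energy of -20.3 kcal/mol between them add up to the barrier of 3.6 kcal/mol in electronic energy above the separated molecules at B3LYP-D3(BJ)/def2-SVP in the gas phase. How high is the step as a whole? The calculation gives a barrier that comes to 26.6 kcal/mol in free energy (low modes after Grimme, 1 atm) above the separated molecules at ωB97M-V/def2-TZVP//B3LYP-D3(BJ)/def2-SVP in the gas phase. Where does the step end? Its products stand at a reaction energy that comes to -29.5 kcal/mol in free energy (low modes after Grimme, 1 atm) between the separate, relaxed molecules of the two sides at ωB97M-V/def2-TZVP//B3LYP-D3(BJ)/def2-SVP in the gas phase.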